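`c1ccc(Cc2cc[n:3][c:5]([N:1]=[N+:6]=[N-:2])c2)cc1`

The azide group sits on C5 of a pyridine ring, and C5 is bonded directly to the ring nitrogen N3. Within the azide, N1 is the nitrogen on C5, N6 the central nitrogen and N2 the terminal one. A benzyl group stands on another ring carbon, with one ring carbon between it and C5. The step as drawn is `c1ccc(Cc2cc[n:3][c:5]([N:1]=[N+:6]=[N-:2])c2)cc1>>c1ccc(Cc2cc[n:3]3[n:2][n:6][n:1][c:5]3c2)cc1`.

The step drawn here, read from left to right, is an azide-tetrazole ring closure.

The terminal nitrogen N2 and the ring nitrogen N3 are the atoms that have to meet, and N3-N2 forms in this step. The product as drawn carries a five-membered ring fused to the six-membered ring. How high is the barrier to this closure, and what is the reaction energy?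

The saddle point and the minima on both sides were optimised at B3LYP-D3(BJ)/def2-SVP in the gas phase. For what comes next, unless something else is named, an energy here is an electronic energy at B3LYP-D3(BJ)/def2-SVP in the gas phase, and a barrier is counted from the reactant at its lowest located minimum. The closure has a barrier in electronic energy above the reactant at its lowest located minimum at B3LYP-D3(BJ)/def2-SVP in the gas phase that comes to 20.2 kcal/mol. The two sides of the step show a reaction energy in electronic energy between the separate, relaxed molecules of the two sides at B3LYP-D3(BJ)/def2-SVP in the gas phase that comes to 0.7 kcal/mol.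

How far do these numbers differ from level to level? Every other level enters as a single point on the structures just named, and the levels can be taken in turn.

What does B3LYP/6-31G(d) give? The closure there has a barrier in electronic energy above the reactant at its lowest located minimum at B3LYP/6-31G(d)//B3LYP-D3(BJ)/def2-SVP in the gas phase that comes to 18.1 kcal/mol. For the two sides, the calculation yields a reaction energy in electronic energy between the separate, relaxed molecules of the two sides at B3LYP/6-31G(d)//B3LYP-D3(BJ)/def2-SVP in the gas phase that comes to -1.8 kcal/mol. In electronic energy in the gas phase, the change from B3LYP-D3(BJ)/def2-SVP to B3LYP/6-31G(d)//B3LYP-D3(BJ)/def2-SVP lowers the barrier, counted from the reactant at its lowest located minimum, by 2.0 kcal/mol.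

The next question goes to PBE0-D3(BJ)/def2-TZVP. Here the step has a barrier in electronic energy above the reactant at its lowest located minimum at PBE0-D3(BJ)/def2-TZVP//B3LYP-D3(BJ)/def2-SVP in the gas phase that comes to 19.6 kcal/mol. Its two sides show a reaction energy in electronic energy between the separate, relaxed molecules of the two sides at PBE0-D3(BJ)/def2-TZVP//B3LYP-D3(BJ)/def2-SVP in the gas phase that comes to -4.9 kcal/mol. In electronic energy in the gas phase, the change from B3LYP-D3(BJ)/def2-SVP to PBE0-D3(BJ)/def2-TZVP//B3LYP-D3(BJ)/def2-SVP moves the barrier, counted from the reactant at its lowest located minimum, by 0.5 kcal/mol, which counts as about the same.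

Two levels remain, and they share one functional across two basis sets. What comes from ωB97X-D/6-311+G(d,p)? The step has a barrier in electronic energy above the reactant at its lowest located minimum at ωB97X-D/6-311+G(d,p)//B3LYP-D3(BJ)/def2-SVP in the gas phase that comes to 20.7 kcal/mol. Between its two sides stands a reaction energy in electronic energy between the separate, relaxed molecules of the two sides at ωB97X-D/6-311+G(d,p)//B3LYP-D3(BJ)/def2-SVP in the gas phase that comes to -3.8 kcal/mol. In electronic energy in the gas phase, the change from B3LYP-D3(BJ)/def2-SVP to ωB97X-D/6-311+G(d,p)//B3LYP-D3(BJ)/def2-SVP moves the barrier, counted from the reactant at its lowest located minimum, by 0.5 kcal/mol, which counts as about the same.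

And what comes from ωB97X-D/def2-TZVP? The closure there has a barrier in electronic energy above the reactant at its lowest located minimum at ωB97X-D/def2-TZVP//B3LYP-D3(BJ)/def2-SVP in the gas phase that comes to 21.6 kcal/mol. The two sides show a reaction energy in electronic energy between the separate, relaxed molecules of the two sides at ωB97X-D/def2-TZVP//B3LYP-D3(BJ)/def2-SVP in the gas phase that comes to -3.5 kcal/mol. In electronic energy in the gas phase, the change from B3LYP-D3(BJ)/def2-SVP to ωB97X-D/def2-TZVP//B3LYP-D3(BJ)/def2-SVP raises the barrier, counted from the reactant at its lowest located minimum, by 1.4 kcal/mol.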